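From `[CH:4]#[N+:9][NH-:7].COC[CH:3]=[CH2:1]>>COC[C@H:3]1[NH:7][N:9]=[CH:4][CH2:1]1`, the bonds to make are C4-C1 and N7-C3. As drawn, from left to right, this step is a 1,3-dipolar cycloaddition of a nitrile imine to an alkene. In the nitrile imine `[CH:4]#[N+:9][NH-:7]`, the terminal carbon C4 carries one hydrogen and is triple-bonded to N9, which bears the formal positive charge; N9 is bonded to N7, which carries one hydrogen and the formal negative charge. The alkene `[CH2:1]=[CH:3]COC` has C1 as its methylene end, and C3 holds one hydrogen and the methoxymethyl group. Nothing breaks outright: C4-N9 drops to a double bond, and C1-C3 drops to a single bond. The product `COC[C@@H:3]1[CH2:1][CH:4]=[N:9][NH:7]1` has no formal charges and is drawn with a ring of five atoms: C3, N7, N9, C4 and C1. C3 bears four different groups and is drawn as a single stereocentre.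

Each barrier stands above the separated molecules; a solvent model enters by single points alone, on the geometries optimised in the gas phase; all barriers rest on electronic energies from B3LYP-D3(BJ)/def2-SVP. This step's barrier stands at 3.8 kcal/mol in the gas phase and at 5.1 kcal/mol in a conductor-like polarizable continuum model of toluene: the change of medium shifts the barrier by +1.3 kcal/mol. In the class as counted, 217 steps, the barrier shifts by a median of +1.2 kcal/mol, in eight of ten steps by +0.8 kcal/mol to +1.7 kcal/mol; this step belongs to those counted and lies within that span. For a further step that belongs to this class, add 1.2 kcal/mol to the value in the gas phase, and the result estimates that step's barrier in the conductor-like model of toluene, the margin being 0.5 kcal/mol, the farthest that the span runs from its median; what the margin covers is the shift's spread among the counted steps, not a model's error. Worked through for this step, 3.8 kcal/mol plus 1.2 kcal/mol equals 5.0 kcal/mol, and the calculation in the conductor-like model of toluene has 5.1 kcal/mol, a distance of 0.1 kcal/mol, inside the margin; without the 1.2 kcal/mol of the rule the gap is 1.3 kcal/mol.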